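`Fc1c(F)c(F)c([C:5]([C:7]2=[C:3]([CH3:4])CCC2)=[O:6])c(F)c1F>>Fc1c(F)c(F)c(/[C:5](=[C:7]2\CCC[C:3]2=[CH2:4])[OH:6])c(F)c1F`

`N#Cc1ccc([C:5]([C:7]2=[C:3]([CH3:4])CCC2)=[O:6])cc1>>N#Cc1ccc(/[C:5](=[C:7]2\CCC[C:3]2=[CH2:4])[OH:6])cc1`

Taken from left to right as drawn, the one reaction is a [1,5] sigmatropic shift of hydrogen from a methyl group, cis to the carbonyl group, to the oxygen of an enone or enal, giving a dienol and so is the other.

Both reactions share one frame: a five-membered carbon ring with the neighbouring ring atoms C7 and C3, and the same labels on the same atoms. On the left-hand side of each stands an enone. Its carbonyl carbon C5, with the oxygen O6, sits on C7, and C3 carries the methyl carbon C4, one of whose hydrogens is H4. On the right-hand side of each stands a dienol, with C4 as a methylene end on the ring and a hydroxyl group on C5. The right-hand side has a new bond, H4-O6, and H4-C4 is gone. C4-C3 rises to a double bond, and so does C7-C5. C3-C7 drops to a single bond, and so does C5-O6. The one group that changes is the aromatic ring on C5. In the pentafluorophenyl member, that ring carries fluorine on all five free positions. In the 4-cyanophenyl member, it carries a cyano group opposite the point of attachment, plus four ring hydrogens. On both sides of both reactions the ring stands directly on C5, an atom whose bonds change, and it is next to C7 and O6. The fluorines and the cyano group sit further off, out on that ring.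

The same structures, optimised at B3LYP-D3(BJ)/def2-SVP, are used for both kinds of energy, and the harmonic frequencies come from that level; what is compared throughout is the reaction energy at B3LYP-D3(BJ)/def2-SVP in the gas phase; lower means further towards the negative; at 1.0 kcal/mol or less apart, two reaction energies are too close to call; both reaction energies are defined alike: the difference between the reactant and the product, each at its lowest located minimum, with the left-hand side subtracted; in the free energies the temperature is 298.15 K and each molecule is an ideal gas at 1 atm.

In electronic energy the reaction energy of the pentafluorophenyl member is 11.6 kcal/mol and that of the 4-cyanophenyl member 10.6 kcal/mol, 1.0 kcal/mol from each other: no lower member is named.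

For the reaction energy in free energy the calculation returns 13.3 kcal/mol for the pentafluorophenyl member and 12.1 kcal/mol for the 4-cyanophenyl member: the 4-cyanophenyl member is lower in reaction energy by 1.2 kcal/mol.

The difference, the 4-cyanophenyl member's reaction energy less the pentafluorophenyl member's, is what a formal exchange would cost or give: the 4-cyanophenyl member's reaction forwards together with the pentafluorophenyl member's backwards.

The step from electronic energy to free energy changes the reaction energy of the pentafluorophenyl member by +1.7 kcal/mol and that of the 4-cyanophenyl member by +1.5 kcal/mol; the difference between the two changes by 0.2 kcal/mol, from -1.0 kcal/mol to -1.2 kcal/mol.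

Within the class (75 counted pairs from 67 reactions), a reaction energy shifts by 1.5 kcal/mol in the median, a difference by 0.3 kcal/mol (sizes only); eight in ten differences change by 0.5 kcal/mol at most; a lower member is named in electronic energy in 44 pairs; in free energy that member stays lower in 39, gives way in none, and the call is too close in 5; this pair was itself counted.

For one more pair from the class, take the difference as it stands in electronic energy and use that value in free energy: eight pairs out of ten stay within 0.5 kcal/mol; of the 44 ranked pairs the ranking survives in 39; single reaction energies are shifted at least twice as much, 1.5 kcal/mol against 0.3 kcal/mol in the median; the 0.5 kcal/mol reflects how the differences scatter, not how accurate the harmonic treatment is.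

For this pair the rule is off by 0.2 kcal/mol, a miss within the 0.5 kcal/mol that covers eight pairs in ten; and a ranking is possible in free energy (the 4-cyanophenyl member lower) but not in electronic energy.

How often such an estimate holds was counted on some computed cases of the class; for further cases it may hold less often.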